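How do I get from the drawing of this step to its barrier in two kinds of calculation, and what do I allow for on a next step of its kind?

Begin with what sits at the reacting atoms in the drawing: `C/[C:5](O)=[CH:1]\N[C:3](=O)[OH:7]>>C[C:5](O)([OH:7])[C@@H:1]1N[C:3]1=O`. The bonds that change in this step: a carbon-carbon bond forms, a carbon-oxygen bond forms, a carbon-oxygen bond breaks and a carbon-carbon double bond becomes a single bond; the members of its class, steps that start from one molecule, drawn from a public data set and recomputed here, share this pattern. Of a structure only the changing bonds, and which of them have an atom in common, decide on membership; 10 non-hydrogen atoms is the largest member's size.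

The reactant is one open-chain molecule. C5 carries a methyl group and a hydroxyl group, and a double bond joins it to C1. C1 carries one hydrogen and a nitrogen, and that nitrogen, which has a hydrogen of its own, links C1 to C3. C3 bears a carbonyl oxygen and the hydroxyl oxygen O7, so the nitrogen and the two oxygens all sit on this one carbon.

Four atoms react: C1, C3, C5 and O7. C3-O7 breaks and C5-O7 forms, and O7 passes from C3 to C5 with its hydrogen. C3-C1 forms, and C5-C1 drops to a single bond. At the saddle point the reacting atoms form a ring of four atoms.

New in the product, `C[C:5](O)([OH:7])[C@@H:1]1N[C:3]1=O`, is a three-membered ring of C1, the nitrogen and C3, with the carbonyl oxygen on C3. C5, attached to that ring through C1, now bears two hydroxyl groups beside its methyl group.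

Counted from the minimum at the reactant end of the path: electronic energies, gas phase, geometries from B3LYP-D3(BJ)/def2-SVP throughout. At B3LYP-D3(BJ)/def2-SVP this step's barrier is 85.7 kcal/mol, at ωB97M-V/def2-TZVP 83.7 kcal/mol: a move by -2.0 kcal/mol. In its class, 125 steps computed alike, the same change comes to +0.1 kcal/mol in the median and to between -1.9 kcal/mol and +3.1 kcal/mol in eight of ten: this step lies under the lower end of that span. The class's median move is small, +0.1 kcal/mol, so it is the allowance that counts; what carries over to a next step computed alike is the barrier at B3LYP-D3(BJ)/def2-SVP plus the class's median, with an allowance of 3.0 kcal/mol, as an estimate of the barrier at ωB97M-V/def2-TZVP: of the steps counted, eight of ten or more bear that out. This step's own barriers, 85.7 kcal/mol at B3LYP-D3(BJ)/def2-SVP and 83.7 kcal/mol at ωB97M-V/def2-TZVP, differ by 2.0 kcal/mol; adding the median gives 85.8 kcal/mol and leaves 2.1 kcal/mol: within the allowance; for this one step adding the median widens the miss; that allowance is the span's longer side from the median: a step can lie beyond the end nearer the median and within the allowance. This step is itself among the 125 steps counted.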